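`FC(F)(F)[C:4]1=[CH:8][C@H:1](c2ccccc2Cl)[O:6]1`

The trifluoromethyl group sits on C4, and C4 carries the ring double bond to C8. C8 holds one hydrogen and joins C4 to C1. C1 carries a hydrogen and a phenyl ring whose chlorine stands on the carbon next to the point of attachment, and C1 is the stereocentre of the molecule as drawn. O6 is bonded to both C4 and C1. The reactant is thus a four-membered ring of one oxygen and three carbons, with the trifluoromethyl group on one ring carbon next to oxygen and the aryl group on the other. C8 is the ring carbon that carries neither group.

The reaction as drawn is `FC(F)(F)[C:4]1=[CH:8][C@H:1](c2ccccc2Cl)[O:6]1>>FC(F)(F)[C:4](/[CH:8]=[CH:1]/c1ccccc1Cl)=[O:6]`. 

As drawn, from left to right, this step is a four-electron ring opening of a 2H-oxete.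

In the product the chain is open: the trifluoromethyl group stands on a carbonyl carbon, and the aryl group stands at the other end of a carbon-carbon double bond drawn trans. O6-C1 breaks. O6-C4 rises to a double bond, and C8-C1 rises to a double bond, while C4-C8 drops to a single bond.

For all that comes next, unless the sentence names something else, read every energy as electronic energy at B3LYP-D3(BJ)/def2-SVP in the gas phase and every barrier as measured from the minimum at the reactant end of the path. Likewise, by bond order is meant the Wiberg bond order in the IAO basis. The bond to follow along the path is O6-C1, the one drawn as breaking. Along the path the bonds change in one stage.

How long is O6-C1 on the way up to the transition state, and what bond order does it keep there? The point at 51% of the stretch of the path in which the bonds change has an electronic energy at B3LYP-D3(BJ)/def2-SVP in the gas phase of 16.3 kcal/mol above the minimum at the reactant end of the path, with 1.91 Å for O6-C1 (bond order 0.59).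

Where does the transition state lie? The transition state comes at 60% of the stretch of the path in which the bonds change.

How high does it stand? The calculation gives a barrier that comes to 17.1 kcal/mol in electronic energy above the minimum at the reactant end of the path at B3LYP-D3(BJ)/def2-SVP in the gas phase. Computed beside it is a barrier that comes to 21.3 kcal/mol in electronic energy above the minimum at the reactant end of the path at ωB97M-V/def2-TZVP//B3LYP-D3(BJ)/def2-SVP in the gas phase.

How far has the breaking bond changed in bond order at the transition state? At the transition state the breaking bond stands at 50% of its change in bond order; under 40% counts as early and over 60% as late, so it is central; the per cent of the stretch measures something else, the place on the way.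

How long is O6-C1 on the descent from the transition state, and what bond order is left to it? The point at 76% of the stretch of the path in which the bonds change has an electronic energy at B3LYP-D3(BJ)/def2-SVP in the gas phase of 14.2 kcal/mol above the minimum at the reactant end of the path, with 2.12 Å for O6-C1 (bond order 0.27).

From the point at 76% of that stretch the energy has 45.3 kcal/mol yet to fall to the minimum at the product end of the path. The step as drawn comes out with a reaction energy of -31.1 kcal/mol in electronic energy between the minima at the two ends of the path at B3LYP-D3(BJ)/def2-SVP in the gas phase.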